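The bonds that have to be made and altered carry their atom labels in the reaction as drawn: `O=C(C(F)(F)F)[C:8](COC/[CH:6]=[CH:7]/[CH:1]=[CH2:4])=[CH2:5]>>O=C(C(F)(F)F)[C@@:8]12COC[C@H:6]1[CH:7]=[CH:1][CH2:4][CH2:5]2`. The step drawn here, read from left to right, is an intramolecular Diels-Alder reaction.

Two bonds form, C4-C5 and C6-C8. Four carbon-carbon bonds stay in place and change their order: C7-C6 drops to a single bond, C4-C1 drops to a single bond, C5-C8 drops to a single bond, and C1-C7 rises to a double bond.

The reactant is a single open-chain molecule, an ether whose oxygen is bonded to two methylene groups. One methylene group is bonded to C6, and C6, C7, C1 and C4 make up the diene: C7-C6 and C4-C1 are its double bonds, C1-C7 is the single bond between them, and C4 is a terminal methylene carbon. C6, C7 and C1 each bear one hydrogen, and the C7-C6 double bond is drawn trans. The other methylene group is bonded to C8, which belongs to the dienophile. C8 bears no hydrogen: its double bond C5-C8 ends in the terminal methylene carbon C5, and its remaining substituent is a trifluoroacetyl group, a ketone carbonyl with a trifluoromethyl group on its far side.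

The product holds two new rings that share C6-C8: a six-membered carbocycle with its one double bond at C1-C7, and a five-membered ring containing the ether oxygen. C8 is now a quaternary ring-fusion carbon bearing the trifluoroacetyl group, and C6 is a ring-fusion carbon bearing one hydrogen.

On geometries from B3LYP-D3(BJ)/def2-SVP throughout: electronic energies in the gas phase, with barriers from the reactant at its lowest located minimum. From M06-2X/def2-TZVP to ωB97M-V/def2-TZVP this step's barrier goes from 24.1 kcal/mol to 24.1 kcal/mol: by 0.0 kcal/mol. Eight of ten of the 329 steps of its class computed alike show a move between -0.2 kcal/mol and +0.7 kcal/mol, with a median of +0.2 kcal/mol: this step lies inside that span. Between M06-2X/def2-TZVP and ωB97M-V/def2-TZVP the class's median move is small, +0.2 kcal/mol: on a next step of this class computed alike it is the allowance that counts: 0.5 kcal/mol around the barrier at M06-2X/def2-TZVP with the median added, as in eight of ten or more of these steps. Held against this step: the sum, 24.3 kcal/mol, lies 0.2 kcal/mol from the barrier at ωB97M-V/def2-TZVP, 24.1 kcal/mol: inside the allowance.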